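Both paths start from the same two molecules and end in the same kind of ring. One molecule is the three-atom chain `[CH:8]#[N+:1][CH2-:9]`: C8 is triply bonded to N1, which carries a formal positive charge, and C9 is a methylene end with a formal negative charge. The other is the alkene `C[C:7](C(F)F)=[CH2:6]`, in which C6 is a bare methylene end and C7 carries a methyl group and a difluoromethyl group. On each path the two ends of the chain, C8 and C9, bond to the two alkene carbons, C6 and C7, and two bonds form. Each product is a five-membered ring.

The fork lies in which end meets which carbon. Path 2 is drawn as `[CH:8]#[N+:1][CH2-:9].C[C:7](C(F)F)=[CH2:6]>>C[C@:7]1(C(F)F)[CH:8]=[N:1][CH2:9][CH2:6]1`. There C8-C7 and C9-C6 form, and C7-C6 drops to a single bond. Its product is `C[C@:7]1(C(F)F)[CH:8]=[N:1][CH2:9][CH2:6]1`, with C7 bonded to C8, the ring carbon doubly bonded to N1, and with C9 placed between N1 and C6. Path 1 is drawn as `[CH:8]#[N+:1][CH2-:9].C[C:7](C(F)F)=[CH2:6]>>C[C@:7]1(C(F)F)[CH2:9][N:1]=[CH:8][CH2:6]1`. There C8-C6 and C9-C7 form, C8-N1 drops to a double bond, and C6-C7 drops to a single bond. Its product is `C[C@@:7]1(C(F)F)[CH2:6][CH:8]=[N:1][CH2:9]1`, with C7 bonded to C9 and with C6 bonded to C8. Three questions stand open. How far have the new bonds come at each transition state? How high is each barrier? Do the two transition states differ in the way the bonds form?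

Bond orders are Wiberg bond orders in the IAO basis, at B3LYP-D3(BJ)/def2-SVP. Now the forming bonds, path by path. C8-C7 has made 22% of its change in bond order at the transition state of path 2, and C9-C6 has made 24% of its change in bond order. Next comes the other pairing. C8-C6 has made 27% of its change in bond order at the transition state of path 1, and C9-C7 has made 22% of its change in bond order.

Then the heights. Unless something else is named, an energy here is an electronic energy at ωB97M-V/def2-TZVP on geometries from B3LYP-D3(BJ)/def2-SVP in the gas phase and a barrier is counted from the separated molecules. The barrier in electronic energy above the separated molecules at ωB97M-V/def2-TZVP//B3LYP-D3(BJ)/def2-SVP in the gas phase on path 1, 6.8 kcal/mol, and that on path 2, 6.8 kcal/mol, are about the same. Stated as a gap, the barrier in electronic energy above the separated molecules at ωB97M-V/def2-TZVP//B3LYP-D3(BJ)/def2-SVP in the gas phase of path 2 and that of path 1 lie 0.0 kcal/mol apart, which counts as about the same. Path 1 and path 2 lie too close to name a winner.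

What about the transition states themselves? The two paths are about the same in the mean share of their change in bond order that the two forming bonds have made and the synchronicity, all at the transition state. The transition state is early in both paths. Is either new bond out in front on path 2? C9-C6 and C8-C7 are about equally far along at the transition state of path 2. And on path 1? At the transition state of path 1, C8-C6 and C9-C7 are about equally far along.

The two rings at the end of the paths are different molecules, with their own energies. The reaction energy in electronic energy between the separate, relaxed molecules of the two sides at ωB97M-V/def2-TZVP//B3LYP-D3(BJ)/def2-SVP in the gas phase on path 2, -75.9 kcal/mol, is higher than that on path 1, -77.1 kcal/mol. One further pair of barriers comes from the functional used for the geometries. The barrier in electronic energy above the separated molecules at B3LYP-D3(BJ)/def2-SVP in the gas phase on path 1, 3.6 kcal/mol, and that on path 2, 4.0 kcal/mol, are about the same.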